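Let us put the whole step on the board: `S=c1n(C[CH:8]=[CH2:2])ncc2c(CC)ncn12.C1CCCC([C:4]#[N+:9][O-:6])C1>>C1CCCCC1[C:4]1[CH2:2][C@@H:8]([O:6][N:9]=1)Cn1ncc2n(cnc2CC)c1=S`. In the substrate, C2 is the terminal methylene carbon of the alkene, and C8 carries a methylene group that joins it to a ring nitrogen of the fused heterocycle. In the cyclohexyl nitrile oxide, C4 carries the cyclohexyl ring and is triply bonded to N9, and N9 carries O6. The drawing shows a cycloaddition of a nitrile oxide to a terminal alkene. Reading across to the product, we see that C2-C4 forms and C8-O6 forms, and a new ring closes.

What should we make of this from the structures? The forecaster saw the drawings, the changing bonds, the method and what was asked, but no number. The forecaster reasoned that the methylene spacer should insulate the alkene from the fused ring. The forecaster judged that the barrier should therefore resemble that of a simple alkyl nitrile oxide adding to a simple alkene. It reasoned that the linear dipole would have to bend and that the alkene would have to begin to pyramidalize. The forecaster thought that the heterocycle should hold the polar dipole through dispersion and electrostatic contacts, and that some of this binding would be lost at the saddle point. It expected C2-C4 to be the shorter forming bond at the transition state. The forecaster reasoned that the substituent on C8 should hold C8-O6 back. The origin of energies and coordinates is OrbMol v2, a neural network potential. The potential was built to copy ωB97M-V/def2-TZVPD. Energies and geometries both carry a correction from a small network taught on similar steps at the potential's target DFT level.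

Now let us look at the transition state. The optimised structure shows a C2-C4 separation of 2.15 Å and C8-O6 at 2.28 Å at the saddle. The forecast of 2.22 Å for C2-C4 was 0.07 Å too long. For the carbon-oxygen contact, the forecast of 2.40 Å for C8-O6 came out 0.12 Å too long.

How far have the bonds changed here? Bond orders (Wiberg) and charges were computed with GFN2-xTB. The two new contacts show a bond order of 0.28 for C2-C4 at the saddle and a bond order of 0.20 for C8-O6. Inside the two partners we read a bond order of 1.68 for C2-C8, a bond order of 2.10 for C4-N9 and a bond order of 1.36 for N9-O6.

Which partner gives electrons? The substrate has given up electron density at the saddle point, and the cyclohexyl nitrile oxide has taken up electron density at the transition state.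

So how high is this saddle point? Energies are gas-phase electronic energy, measured from the complex of both partners. For the height, the computation returns a barrier that comes to 19.6 kcal/mol. The blind forecast of 15.5 kcal/mol for the barrier came out 4.1 kcal/mol too low. On the product side, we come to an energy change of -41.3 kcal/mol, between the two end minima. A single arrangement and conformer of the partners was followed, and a lower one may exist.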